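Student: When someone quotes the barrier of this step, which number do they mean?

Tutor: Start with the bonds in `CO[c:7]1[cH:4][cH:5]o[cH:2]1.c1cc(C[CH:8]=[O:6])co1>>CO[C:7]1=[CH:4][C@H:5]2O[C@@H:2]1[O:6][C@@H:8]2Cc1ccoc1`. Two bonds form, C5-C8 and C2-O6, and nothing breaks outright. C8-O6 drops to a single bond, C5-C4 and C7-C2 drop to single bonds, and C4-C7 rises to a double bond. In the furan on the left, C2 and C5 are the carbons next to the ring oxygen, and C7 carries the methoxy group. C8 and O6 are the aldehyde group of the second molecule. As drawn, from left to right, this step is a hetero-Diels-Alder reaction of a diene with a heterodienophile. At the saddle point the reacting atoms form a ring of six atoms, and the shape is exo.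

Now your question. How high is that saddle point, and does its height stay one number when we change the kind of energy? We need a convention before any figure: the level is ωB97M-V/def2-TZVP//B3LYP-D3(BJ)/def2-SVP in the gas phase, the energies are given in electronic energy and a barrier is counted from the separated molecules, unless something else is named. On that footing the calculation gives a barrier of 23.9 kcal/mol at ωB97M-V/def2-TZVP//B3LYP-D3(BJ)/def2-SVP in the gas phase, in electronic energy, above the separated molecules.

Now climb the ladder of energies, one kind at a time. Zero-point energy brings the step to a barrier of 25.7 kcal/mol at ωB97M-V/def2-TZVP//B3LYP-D3(BJ)/def2-SVP in the gas phase, in electronic energy with zero-point energy, above the separated molecules. For the same correction alone, going from electronic energy to electronic energy with zero-point energy at B3LYP-D3(BJ)/def2-SVP in the gas phase raises the barrier, counted from the separated molecules, by 1.8 kcal/mol. Enthalpy comes next, with a barrier of 24.9 kcal/mol at ωB97M-V/def2-TZVP//B3LYP-D3(BJ)/def2-SVP in the gas phase, in enthalpy, above the separated molecules. Seen as a shift, going from electronic energy to enthalpy at B3LYP-D3(BJ)/def2-SVP in the gas phase moves the barrier, counted from the separated molecules, by 1.0 kcal/mol: the two values count as about the same.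

The free energy of activation is the difference in Gibbs free energy between the saddle point and the starting molecules, each taken in the chosen standard state. Here the step carries a barrier of 39.2 kcal/mol at ωB97M-V/def2-TZVP//B3LYP-D3(BJ)/def2-SVP in the gas phase, in free energy (harmonic, 1 atm), above the separated molecules. Seen as a shift, going from electronic energy to free energy (harmonic, 1 atm) at B3LYP-D3(BJ)/def2-SVP in the gas phase raises the barrier, counted from the separated molecules, by 15.3 kcal/mol.

Two choices remain inside the free energy. The first is the treatment of the low modes, and it gives a barrier of 40.0 kcal/mol at ωB97M-V/def2-TZVP//B3LYP-D3(BJ)/def2-SVP in the gas phase, in free energy (low modes after Grimme, 1 atm), above the separated molecules. The second is the standard state, which gives a barrier of 37.3 kcal/mol at ωB97M-V/def2-TZVP//B3LYP-D3(BJ)/def2-SVP in the gas phase, in free energy (harmonic, 1 M), above the separated molecules. With both choices made, the calculation arrives at a barrier of 38.1 kcal/mol at ωB97M-V/def2-TZVP//B3LYP-D3(BJ)/def2-SVP in the gas phase, in free energy (low modes after Grimme, 1 M), above the separated molecules.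

All of these describe one saddle point. Where does the step lead? It ends with a reaction energy of 3.8 kcal/mol at ωB97M-V/def2-TZVP//B3LYP-D3(BJ)/def2-SVP in the gas phase, in electronic energy, between the minima at the two ends of the path. The geometry's own method gives a reaction energy of 9.8 kcal/mol at B3LYP-D3(BJ)/def2-SVP in the gas phase, in electronic energy, between the minima at the two ends of the path.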